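`[CH:1]1(CC1)[c:8]1[n:7](-[c:2]2[cH:5]c([nH]c3ccc[cH:6][c:9]23)=O)[n:4]cc1C(=O)N/C(N)=N/[H]`

Every bond survives this step, and the same atoms sit in the same order on both sides: a pyrazole ring carrying a cyclopropyl group on C8 and an acylguanidine chain on the neighbouring carbon, joined through N7 to C2 of a quinolinone. We draw it: `[CH:1]1(CC1)[c:8]1[n:7](-[c:2]2[cH:5]c([nH]c3ccc[cH:6][c:9]23)=O)[n:4]cc1C(=O)N/C(N)=N/[H]`. A neural network potential named OrbMol v2 provided the energies and geometries. On the board we mark N7-C2 as the moving part and let both ring systems ride on it. No bond forms or breaks: this is a rotation around the bond between two aromatic rings, by way of the flat form. Now we circle the atoms flanking that bond. Next to the axis, N4 is bare, C8 bears a branched alkyl carbon, C5 bears a hydrogen and C9 belongs to a fused ring. Further out, the cyclopropyl carbon on C8 holds H1, C5 holds H5 and sits beside the carbonyl carbon of the quinolinone, and the benzene ring of the quinolinone places H6 on the carbon bonded to C9. These hydrogens are the atoms we watch.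

The drawing leaves several questions open. How far out of line do the rings stand at the start, and how far do they come into line at the top of the path? Does the axis bond stretch on the way through? Does the ring angle at C2 give way? Which contacts get tight on each edge? What does the climb cost, and does the end sit level with the start?

In the flat form C8 lines up with C5, and N4 with C9. A second flat form, C8 beside C9, was left out. We follow this passage alone, point by point. At the start the twist of one ring against the other is about 65°, at the transition state 4°, at the end about 70°. The torsion angle C8-N7-C2-C9 measures -174° at the saddle point. At the start N7-C2 is 1.42 Å, at the transition state 1.43 Å, at the end 1.42 Å. At the transition state the angle N7-C2-C5 comes to 118°; it is 119° at the start and 120° at the end. We then look along each edge of the molecule in turn. Where C8 passes C5, the nearest approach is H1···H5 at 2.07 Å. On the edge where N4 faces C9, the closest contact at the transition state is N4···H6 at 2.06 Å. The potential stands in for ωB97M-V/def2-TZVPD. We now write the energies beside the geometry. Counting starts at the starting minimum, in gas-phase electronic energy, where nothing else is named. The path makes a climb of 8.8 kcal/mol in electronic energy to the saddle point and carries a barrier of 10.2 kcal/mol in free energy at 298 K, low modes after Grimme. The path was traced from a single initial conformer. We also write down a return barrier of 7.2 kcal/mol in electronic energy. The step ends 1.6 kcal/mol above its start in electronic energy. In free energy at 298 K, the end minus the start is 1.5 kcal/mol.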